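`N#Cc1cccc([C:7]2=[CH:5][CH2:9][S:2](=O)(=O)[CH2:8][CH:1]=[CH:10]2)c1>>N#Cc1cccc(/[C:7]([CH:5]=[CH2:9])=[CH:10]/[CH:1]=[CH2:8])c1.O=[S:2]=O`

`COC(OC)[C:7]1=[CH:5][CH2:9][S:2](=O)(=O)[CH2:8][CH:1]=[CH:10]1>>COC(OC)/[C:7]([CH:5]=[CH2:9])=[CH:10]/[CH:1]=[CH2:8].O=[S:2]=O`

The pair shown is made of two reactions of a single class: each time, from left to right as drawn, a cheletropic loss of sulfur dioxide from a 2,7-dihydrothiepine 1,1-dioxide to a hexa-1,3,5-triene whose middle double bond is cis along the chain.

The single change between the two structures is the group on C7: a 3-cyanophenyl group in the 3-cyanophenyl member, a dimethoxymethyl group in the dimethoxymethyl member. Each left-hand side is one molecule, built on a seven-membered ring of six carbon atoms and one sulfur atom, and that sulfur atom bears two oxygen atoms. Each right-hand side is two molecules: an open-chain triene, whose six chain carbons run C9, C5, C7, C10, C1, C8, and sulfur dioxide, which holds S2 and its two oxygen atoms. The changes are the same in both members. The bonds C9-S2 and C8-S2 break, and the ring opens to the chain. C9-C5, C7-C10 and C1-C8 rise to double bonds. C5-C7 and C10-C1 drop to single bonds. On both sides the changed group is bonded to C7, an atom whose bonds to C5 and C10 change order. The bonds that break lie further off: C5 stands between C7 and C9, and C10 and C1 stand between C7 and C8.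

What is compared throughout is the reaction energy at B3LYP-D3(BJ)/def2-SVP in the gas phase; lower means further towards the negative; at 1.0 kcal/mol or less apart, two reaction energies are too close to call; the structures of reactants and products were optimised once, at B3LYP-D3(BJ)/def2-SVP, and their harmonic frequencies come from that level too; one definition serves both members: right-hand side less left-hand side, taken between the separate, relaxed molecules of the two sides; in the free energies the temperature is 298.15 K and each molecule is an ideal gas at 1 atm; two product molecules have more free motion than the one reactant had, and only the free energy counts that gain of entropy. The reaction energies in electronic energy are 13.1 kcal/mol (the 3-cyanophenyl member) and 14.2 kcal/mol (the dimethoxymethyl member); the two differ by 1.1 kcal/mol, with the 3-cyanophenyl member the lower. In free energy the 3-cyanophenyl member shows a reaction energy of -4.8 kcal/mol, the dimethoxymethyl member one of -4.0 kcal/mol: a difference of 0.8 kcal/mol, too close to call. On paper, the dimethoxymethyl member's reaction forwards and the 3-cyanophenyl member's backwards add up to an exchange, whose energy is the dimethoxymethyl member's reaction energy less the 3-cyanophenyl member's. Between electronic energy and free energy the shifts in reaction energy are -17.9 kcal/mol for the 3-cyanophenyl member, -18.2 kcal/mol for the dimethoxymethyl member; the difference between the two changes by 0.3 kcal/mol, from +1.1 kcal/mol to +0.8 kcal/mol. The count for this class covers 128 pairs built from 92 reactions: the median sizes are 17.9 kcal/mol for the shift of a reaction energy and 0.3 kcal/mol for the change of a difference; in eight pairs out of ten the change stays at 0.7 kcal/mol or less; for the 82 pairs that can be ranked in electronic energy, the ranking in free energy is the same in 75, reversed in none and too close to call in 7; this pair was itself counted for the class. In the case of one more pair from this class, the difference in free energy can be put equal to the one in electronic energy, a rule that is off by 0.7 kcal/mol or less eight times out of ten; of the 82 ranked pairs the ranking survives in 75; for a single reaction energy the median shift is 17.9 kcal/mol: at least twice a difference's 0.3 kcal/mol; whether the harmonic treatment is right in itself, these counts do not say. Carried over unchanged, this pair's difference would be off by 0.3 kcal/mol, within the 0.7 kcal/mol allowed; in electronic energy the lower reaction energy belongs to the 3-cyanophenyl member; in free energy the call is too close.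

How often such an estimate holds was counted on some computed cases of the class; for further cases it may hold less often.

On the same geometries the more reliable ωB97M-V/def2-TZVP gives electronic reaction energies of +21.0 kcal/mol for the 3-cyanophenyl member and +22.0 kcal/mol for the dimethoxymethyl member. In free energy that makes +3.1 kcal/mol for the 3-cyanophenyl member and +3.8 kcal/mol for the dimethoxymethyl member, which is uphill, not downhill.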